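Look at the board with me: `CC(=O)N(C)c1cc[c:8](-[c:3]2[n:9][o:1][c:4](=O)[o:5]2)o1>>CC(=O)N(C)c1cc[c:8]([N:9]=[C:3]=[O:5])o1.O=[C:4]=[O:1]`. What sits on the reacting atoms? C8 is a carbon of a furan ring, bonded to the furan oxygen, and it carries C3 of the second ring. The other carbon next to that furan oxygen bears a nitrogen with a methyl group and an acetyl group, and that group stands unchanged on both sides. The second ring has five members: two carbons, two oxygens and one nitrogen. In it, C3 carries N9 and O5, O1 joins N9 to C4, and C4 also bears a carbonyl oxygen.

As drawn, from left to right, this step is a loss of carbon dioxide from a dioxazolone to an isocyanate (the Lossen type).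

Which bonds have to change? C8-N9 forms. C8-C3 breaks, N9-O1 breaks and C4-O5 breaks. C3-O5 rises to a double bond, and O1-C4 rises to a double bond. Now read the product side: C8 holds N9, C3 stands between N9 and O5 in the isocyanate, and C4 and O1 leave as carbon dioxide.

How high is the saddle point for all of this? And how far does that number differ from one level to another? The saddle point and the minima on both sides were optimised at B3LYP-D3(BJ)/def2-SVP, and every other level you meet today is a single point on those geometries.

Here the level is B3LYP-D3(BJ)/def2-SVP in the gas phase, energies are told in electronic energy and a barrier is measured from the reactant at its lowest located minimum, save where something else is named. What do you get for the step? The calculation gives a barrier of 38.7 kcal/mol above the reactant at its lowest located minimum, in electronic energy at B3LYP-D3(BJ)/def2-SVP in the gas phase. And the two sides of the reaction? For them you have a reaction energy that comes to -41.9 kcal/mol between the separate, relaxed molecules of the two sides, in electronic energy at B3LYP-D3(BJ)/def2-SVP in the gas phase.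

Now hold those geometries and change the level. Take M06-2X/6-31G(d) next. Its single points give a barrier of 49.8 kcal/mol above the reactant at its lowest located minimum, in electronic energy at M06-2X/6-31G(d)//B3LYP-D3(BJ)/def2-SVP in the gas phase. For the two sides they give a reaction energy that comes to -33.4 kcal/mol between the separate, relaxed molecules of the two sides, in electronic energy at M06-2X/6-31G(d)//B3LYP-D3(BJ)/def2-SVP in the gas phase. What is the shift in the barrier? With B3LYP-D3(BJ)/def2-SVP as the reference, M06-2X/6-31G(d)//B3LYP-D3(BJ)/def2-SVP gives a barrier, counted from the reactant at its lowest located minimum, that is 11.1 kcal/mol higher, in electronic energy in the gas phase.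

The last single points keep that functional and change the basis set, and they give a barrier of 47.6 kcal/mol above the reactant at its lowest located minimum, in electronic energy at M06-2X/def2-TZVP//B3LYP-D3(BJ)/def2-SVP in the gas phase. The two sides come out with a reaction energy that comes to -40.5 kcal/mol between the separate, relaxed molecules of the two sides, in electronic energy at M06-2X/def2-TZVP//B3LYP-D3(BJ)/def2-SVP in the gas phase. And the shift in the barrier this time? With B3LYP-D3(BJ)/def2-SVP as the reference, M06-2X/def2-TZVP//B3LYP-D3(BJ)/def2-SVP gives a barrier, counted from the reactant at its lowest located minimum, that is 8.9 kcal/mol higher, in electronic energy in the gas phase.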